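`CC[C:2]#[N+:8][O-:1].FC(F)(F)[C:9]#[CH:4]>>CC[c:2]1[n:8][o:1][c:9](C(F)(F)F)[cH:4]1`

`CC[C:2]#[N+:8][O-:1].COB(OC)[C:9]#[CH:4]>>CC[c:2]1[n:8][o:1][c:9](B(OC)OC)[cH:4]1`

As drawn, from left to right, either reaction is a 1,3-dipolar cycloaddition of a nitrile oxide to an alkyne.

One group is swapped between the two drawings: the trifluoromethyl member has a trifluoromethyl group on C9 of the alkyne, and the dimethoxyboryl member has a dimethoxyboryl group on that same atom, with boron bonded to C9 and two methoxy groups on boron. Everything else is shared. One partner in both reactions is propanenitrile oxide: an ethyl group on C2, then the chain C2, N8, O1, drawn with a triple bond from C2 to N8, a plus charge on N8 and a minus charge on O1. The other partner is a terminal alkyne, with hydrogen on C4 and the changed group on C9. In both reactions two bonds form, C2-C4 and O1-C9, and none breaks as drawn. The two ends of the chain add across the alkyne, so a ring closes. C2-N8 and C4-C9, triple in the reactants, stand as ring bonds in the product. The changed group sits directly on a reacting atom, C9, and its own bonds stay untouched. Each product is an isoxazole, a ring of five atoms running O1, N8, C2, C4, C9, with the ethyl group on C2, hydrogen on C4 and the changed group on C9.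

A gap is called only where it is larger than 1.0 kcal/mol; a barrier means, for both members, the height above the separated molecules; the geometries come from B3LYP-D3(BJ)/def2-SVP for both levels; electronic energy and the gas phase apply to every barrier here.

At B3LYP-D3(BJ)/def2-SVP, the trifluoromethyl member has a barrier of 8.5 kcal/mol and the dimethoxyboryl member one of 5.9 kcal/mol; the gap is 2.6 kcal/mol, and the lower barrier is the dimethoxyboryl member's.

At ωB97M-V/def2-TZVP the barrier is 12.4 kcal/mol for the trifluoromethyl member and 11.2 kcal/mol for the dimethoxyboryl member; the gap is 1.2 kcal/mol, and the lower barrier is the dimethoxyboryl member's.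

The change from B3LYP-D3(BJ)/def2-SVP to ωB97M-V/def2-TZVP moves the trifluoromethyl member's barrier by +3.9 kcal/mol and the dimethoxyboryl member's by +5.3 kcal/mol; the gap between the two, counted as the dimethoxyboryl member's barrier less the trifluoromethyl member's, changes from -2.6 kcal/mol to -1.2 kcal/mol, by 1.4 kcal/mol.

Over 244 counted pairs, made of 171 reactions of this class, a barrier's move has a median size of 4.2 kcal/mol, a gap's move one of 0.3 kcal/mol, and eight of ten gaps move by no more than 0.8 kcal/mol; taken over the 130 pairs whose gap is called at B3LYP-D3(BJ)/def2-SVP: the same order at ωB97M-V/def2-TZVP in 113, the other order in none, too close to call in 17; this pair is among those counted.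

When a further pair of the class is taken up, take the gap at B3LYP-D3(BJ)/def2-SVP as the estimate of the gap at ωB97M-V/def2-TZVP, usually to within 0.8 kcal/mol; against a gap's 0.3 kcal/mol, a barrier's own median move is 4.2 kcal/mol: twice as much or more; these numbers leave aside how near either level comes to the truth.

This pair's own move of the gap, 1.4 kcal/mol, lies beyond the 0.8 kcal/mol that covers eight cases of ten; and the order stands: the lower barrier is the dimethoxyboryl member's at B3LYP-D3(BJ)/def2-SVP and at ωB97M-V/def2-TZVP.

How often such an estimate holds was counted on some computed cases of the class; for further cases it may hold less often.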